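I see the structures the forecaster saw: `C[Si](C)(C)[c:7]1o[cH:9][cH:2][cH:5]1.FC(F)[CH:4]=[O:8]>>C[Si](C)(C)[C@@:7]12O[C@@H:9]([CH:2]=[CH:5]1)[O:8][C@@H:4]2C(F)F`. The forecaster reasoned that this step would be strongly polarized. I need names before I follow that thought. As drawn, from left to right, this step is a hetero-Diels-Alder reaction of a diene with a heterodienophile. Partner A is `C[Si](C)(C)[c:7]1[cH:5][cH:2][cH:9]o1`, which bears C2, C5, C7 and C9, and partner B is `[O:8]=[CH:4]C(F)F`, which bears C4 and O8.

I read the drawing atom by atom. C7 carries the trimethylsilyl group and is bonded to the ring oxygen. C9 is bonded to that same oxygen and bears a hydrogen. C5 and C2 complete the five-membered ring. C4 carries the difluoromethyl group and is double-bonded to O8. Two bonds form: C7-C4 and C9-O8. C4-O8 drops to a single bond. C7-C5 and C2-C9 drop to single bonds as well. C5-C2 rises to a double bond. In the product, C9 bears both the ring oxygen and O8.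

Now I follow the forecast one step at a time. The forecaster reasoned that the difluoromethyl group would pull electron density from C4. It reasoned that C4 would become electrophilic. It argued that partner A would donate from C7. The forecaster expected the two new bonds to form very unevenly. C7-C4 should be well developed at the saddle point, while C9-O8 should stay long. The forecaster pictured positive charge gathering at C9 and negative charge gathering on O8.

The barrier came next. The forecaster judged that two factors would oppose each other. The polarized carbonyl should lower the barrier, but the ring would have to give up its stabilization. It also argued that addition across a carbonyl would be inherently less favorable than addition across an alkene. The forecaster concluded that the transition state would be central. It reasoned that the lost stabilization and a modest release of energy would place it there.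

I turn to the calculation and begin with the saddle point. The optimised structure has a single imaginary frequency of 482i cm-1, and the path runs in one stage.

I take the carbon-carbon contact. The saddle point shows C7-C4 at 1.90 Å at the transition state. The forecast of 2.05 Å for C7-C4 is 0.15 Å longer than the calculated value and counts as a hit. The path ends with C7-C4 at 1.58 Å at the product end of the path.

I take the carbon-oxygen contact. The saddle point shows C9-O8 at 1.97 Å at the transition state. The forecast of 2.45 Å for C9-O8 is 0.48 Å longer than the calculated value. The path ends with C9-O8 at 1.45 Å at the product end of the path.

Lengths are settled, and I move to the electrons. One convention applies from here: by bond order is meant the Wiberg bond order in the IAO basis, by charge the IAO charge, at B3LYP-D3(BJ)/def2-SVP. The saddle point has a C7-C4 bond order of 0.59 at the transition state and a C9-O8 bond order of 0.39. The ring shows a C5-C2 bond order of 1.64, a C7-C5 bond order of 1.17 and a C2-C9 bond order of 1.22. The carbonyl shows a C4-O8 bond order of 1.33.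

How far has each forming bond come? C7-C4 has covered 62% of the way to its product bond order, and C9-O8 has covered 42% of the way to its product bond order. The two forming bonds have made 52% of their change in bond order on average. The calculation also has a synchronicity of 0.81 at the transition state. The blind forecast that the transition state would be central holds: this is a central transition state.

Which way does charge move? Partner A has given up 0.32 e of charge at the transition state, and partner B has taken up 0.32 e of charge at the transition state. Which orbital pair lies closer? The gap from the HOMO of partner A to the LUMO of partner B at B3LYP-D3(BJ)/def2-SVP, 4.3 eV, is smaller than the gap from the HOMO of partner B to the LUMO of partner A at B3LYP-D3(BJ)/def2-SVP, 7.9 eV.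

I have one question left, and it is the height of the climb. Unless something else is named, barriers are counted from the separated molecules and given in electronic energy, in the gas phase, at B3LYP-D3(BJ)/def2-TZVP//B3LYP-D3(BJ)/def2-SVP. The path computed for this step runs through the exo saddle point, though the endo one is lower in energy. I start with the price of reshaping each partner. The electronic distortion energy of partner A at B3LYP-D3(BJ)/def2-SVP in the gas phase, 30.8 kcal/mol, is larger than that of partner B, 21.9 kcal/mol. Set against it stands an electronic interaction energy of -36.3 kcal/mol between the two distorted partners at the transition state at B3LYP-D3(BJ)/def2-SVP in the gas phase. For the whole step I write down a reaction energy that comes to 7.2 kcal/mol in electronic energy between the separate, relaxed molecules of the two sides at B3LYP-D3(BJ)/def2-TZVP//B3LYP-D3(BJ)/def2-SVP in the gas phase. The climb at the geometry level comes out as a barrier of 16.5 kcal/mol in electronic energy above the separated molecules at B3LYP-D3(BJ)/def2-SVP in the gas phase. The calculation then gives a barrier of 22.4 kcal/mol in electronic energy above the separated molecules at B3LYP-D3(BJ)/def2-TZVP//B3LYP-D3(BJ)/def2-SVP in the gas phase. The blind forecast of 20.0 kcal/mol for the barrier in electronic energy above the separated molecules at B3LYP-D3(BJ)/def2-TZVP//B3LYP-D3(BJ)/def2-SVP in the gas phase lies 2.4 kcal/mol under the calculated value. This step's reaction energy is better taken from ωB97M-V/def2-TZVP, which on the same geometries gives -2.4 kcal/mol. In electronic energy the step is therefore downhill, not uphill.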